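What has to be made and what has to be broken in `Fc1c(F)c(F)c([C:1](=[O:3])[CH2:9][B:6]2OCCCO2)c(F)c1F>>Fc1c(F)c(F)c([C:1]([O:3][B:6]2OCCCO2)=[CH2:9])c(F)c1F`? B6-O3 has to form and B6-C9 has to break. The step drawn here, read from left to right, is a 1,3-shift of boron from carbon to oxygen in an alpha-boryl ketone. In the same step C1-O3 drops to a single bond and C9-C1 rises to a double bond, as the drawn structures show. The six-membered ring with its two oxygen atoms stays whole from one side to the other, and so does the benzene ring with its five fluorine atoms.

What has to be known about this step? How high does its saddle point lie, how far does that number differ from level to level, and what becomes of the reaction energy? The saddle point and the minima on both sides were optimised at B3LYP-D3(BJ)/def2-SVP, and every other level here is a single point on those geometries.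

Start with the height at the geometry's own level. What follows is electronic energy at B3LYP-D3(BJ)/def2-SVP in the gas phase, with each barrier counted from the reactant at its lowest located minimum, wherever nothing else is named. The calculation finds a barrier of 30.3 kcal/mol at B3LYP-D3(BJ)/def2-SVP in the gas phase, in electronic energy, above the reactant at its lowest located minimum. Does a second level return the same figure? The first single point brings a barrier of 28.1 kcal/mol at B3LYP/6-31G(d)//B3LYP-D3(BJ)/def2-SVP in the gas phase, in electronic energy, above the reactant at its lowest located minimum. Next in the series comes a barrier of 30.6 kcal/mol at B3LYP-D3(BJ)/6-31G(d)//B3LYP-D3(BJ)/def2-SVP in the gas phase, in electronic energy, above the reactant at its lowest located minimum. A further single point yields a barrier of 29.4 kcal/mol at ωB97M-V/def2-TZVP//B3LYP-D3(BJ)/def2-SVP in the gas phase, in electronic energy, above the reactant at its lowest located minimum. The series closes with a barrier of 31.3 kcal/mol at ωB97X-D/def2-TZVP//B3LYP-D3(BJ)/def2-SVP in the gas phase, in electronic energy, above the reactant at its lowest located minimum.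

And the far end of the path, where the boron is bonded to oxygen? The geometry's own level gives a reaction energy of -12.7 kcal/mol at B3LYP-D3(BJ)/def2-SVP in the gas phase, in electronic energy, between the reactant and the product, each at its lowest located minimum. The first single point brings a reaction energy of -11.8 kcal/mol at B3LYP/6-31G(d)//B3LYP-D3(BJ)/def2-SVP in the gas phase, in electronic energy, between the reactant and the product, each at its lowest located minimum. The second yields a reaction energy of -11.5 kcal/mol at B3LYP-D3(BJ)/6-31G(d)//B3LYP-D3(BJ)/def2-SVP in the gas phase, in electronic energy, between the reactant and the product, each at its lowest located minimum. Then comes a reaction energy of -10.7 kcal/mol at ωB97M-V/def2-TZVP//B3LYP-D3(BJ)/def2-SVP in the gas phase, in electronic energy, between the reactant and the product, each at its lowest located minimum. The series closes with a reaction energy of -8.5 kcal/mol at ωB97X-D/def2-TZVP//B3LYP-D3(BJ)/def2-SVP in the gas phase, in electronic energy, between the reactant and the product, each at its lowest located minimum.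

A sceptic still wants each difference in the barrier stated outright, level by level and in the same order. What is the shift at the first single point? Set against B3LYP-D3(BJ)/def2-SVP, B3LYP/6-31G(d)//B3LYP-D3(BJ)/def2-SVP lowers the barrier, counted from the reactant at its lowest located minimum, by 2.2 kcal/mol; both barriers are in electronic energy in the gas phase. And at the second? Set against B3LYP-D3(BJ)/def2-SVP, B3LYP-D3(BJ)/6-31G(d)//B3LYP-D3(BJ)/def2-SVP moves the barrier, counted from the reactant at its lowest located minimum, by 0.3 kcal/mol: the two values count as about the same; both barriers are in electronic energy in the gas phase. And at the third? Set against B3LYP-D3(BJ)/def2-SVP, ωB97M-V/def2-TZVP//B3LYP-D3(BJ)/def2-SVP moves the barrier, counted from the reactant at its lowest located minimum, by 0.9 kcal/mol: the two values count as about the same; both barriers are in electronic energy in the gas phase.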